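Student: Which groups sit at the reacting atoms of this pyrone and this alkyne, which bonds change, and what can I carry over to a further step?

Tutor: Take the reaction as drawn, `O=c1o[cH:7][cH:8][cH:4][c:5]1F.CC(C)(C)[C:2]#[CH:6]>>CC(C)(C)[C:2]1=[CH:6][C@@H:7]2OC(=O)[C@@:5]1(F)[CH:4]=[CH:8]2`. The step drawn here, read from left to right, is a Diels-Alder reaction of a 2-pyrone with an alkyne. One molecule on the left is a six-membered lactone ring. Its C5 carries fluorine and is bonded directly to the ring's carbonyl carbon. Its C7 carries a hydrogen and is bonded to the ring oxygen. C4 and C8 stand between these two atoms, each with a hydrogen. The other molecule on the left is a terminal alkyne: C2 carries a tert-butyl group and C6 carries a hydrogen. On the right stands one molecule, a bicyclic lactone. Two new bonds join the partners, C5-C2 and C7-C6, and no bond is gone outright. C5 is now bonded to fluorine, the carbonyl carbon, C4 and C2; C7 is bonded to its hydrogen, the ring oxygen, C8 and C6. The triple bond C2-C6 is a double bond in the product. C5-C4 and C8-C7, the double bonds of the pyrone ring, each drops to a single bond, and C4-C8 rises to a double bond. C5 and C7 are the bridgeheads, linked by three bridges: the lactone unit, C4-C8 and C2-C6.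

Reaction energies are differences between the separate, relaxed molecules of the two sides; electronic energies in the gas phase are used throughout; the geometries come from B3LYP-D3(BJ)/def2-SVP and stay the same at both levels. For this step the calculation gives a reaction energy of -39.2 kcal/mol at B3LYP-D3(BJ)/def2-SVP and of -40.3 kcal/mol at ωB97M-V/def2-TZVP, a shift of -1.1 kcal/mol. Within the class, over 389 counted steps, the median shift is -2.1 kcal/mol, with eight of ten between -3.2 kcal/mol and -1.2 kcal/mol; this step is among those counted and lies over that span. For a further step in this class, its reaction energy at B3LYP-D3(BJ)/def2-SVP less 2.1 kcal/mol stands for the one at ωB97M-V/def2-TZVP, give or take 1.1 kcal/mol, as far as that span reaches from the median; that margin is on the change of level alone. On this step: -39.2 kcal/mol less 2.1 kcal/mol gives -41.3 kcal/mol; the value computed at ωB97M-V/def2-TZVP is -40.3 kcal/mol; the two values lie 1.0 kcal/mol apart, inside the margin; a step beyond the span's end nearer the median can still lie inside the margin, which is the span's longer side.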